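Which groups sit on or next to the reacting atoms of `CC(=O)[C:4]1=[CH:1][C@:9]2(c3ccccc3)[CH:2]=[CH:5][C@H:3]1[C:8](=O)[O:6]2`? C9 carries a phenyl group and is bonded to O6. C3 carries one hydrogen and is bonded to C8, the carbonyl carbon of a ring ester. Next to C3 stands C4, which carries the acetyl group and is drawn double to C1. C1 carries one hydrogen and links C4 to C9. On the other side of the molecule, C5 and C2 each carry one hydrogen, are drawn double to each other, and link C3 to C9.

How is the skeleton built? C3, C4, C1, C9, C2 and C5 make up a six-membered carbon ring. C8 and O6 span that ring from C3 to C9, and C8 also bears its carbonyl oxygen. C3 and C9 are the two stereocentres of the reactant.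

What becomes of this skeleton? The reaction as drawn is `CC(=O)[C:4]1=[CH:1][C@:9]2(c3ccccc3)[CH:2]=[CH:5][C@H:3]1[C:8](=O)[O:6]2>>O=[C:8]=[O:6].CC(=O)[c:4]1[cH:3][cH:5][cH:2][c:9](-c2ccccc2)[cH:1]1`.

The step drawn here, read from left to right, is a retro-Diels-Alder loss of carbon dioxide from the bicyclic adduct of a 2-pyrone and an alkyne.

Which bonds break? Two bonds break: C3-C8 and C9-O6. Both of them tie the ester bridge to the carbon ring, one at each of its ends. No new connection between atoms appears anywhere in the step.

What leaves? C8 and O6 depart with the carbonyl oxygen as `O=[C:8]=[O:6]`. O6-C8, drawn single in the reactant, rises to a double bond, and the molecule that leaves is linear as drawn, with two equal carbon-oxygen double bonds.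

What stays behind? The six-membered carbon ring stays, and it is now drawn as a benzene ring in `CC(=O)[c:4]1[cH:3][cH:5][cH:2][c:9](-c2ccccc2)[cH:1]1`. C3-C4, C3-C5, C2-C9 and C9-C1 are drawn single in the reactant and gain double-bond character. C5-C2 and C4-C1 are drawn double in the reactant and become ring bonds of the same benzene ring. C3 keeps its hydrogen, and C3 and C9 are stereocentres no longer.

Where do the groups end up? The acetyl group stays on C4 and the phenyl group stays on C9, and C1 stands between these two carbons in the new ring.

At B3LYP-D3(BJ)/def2-SVP in the gas phase: electronic energies, counted from the minimum at the reactant end of the path; a bond's progress is the share made of its change in Wiberg bond order between the path's two ends. The barrier comes to 10.4 kcal/mol, the reaction energy to -57.1 kcal/mol. At the saddle point C3-C8 measures 1.66 Å (bond order 0.74) and C9-O6 measures 1.91 Å (bond order 0.46).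

At the saddle point the two breaking bonds have come 33% of their way on the mean; its class, 372 steps computed alike, has a median of 39%, with eight of ten from 36% to 41%: this step lies under the lower end of that span. Up to a reaction energy of -53.4 kcal/mol, their median, these steps make up the more downhill half, with saddle points at a median of 39%; the other half at 39%: within a point of each other: in this class the two halves do not part; this step is of the more downhill half. Three classes, computed alike and ordered by their median reaction energies, each with that median and, behind it, the median of how far the bonds have come at its saddle points: this step's class, 372 steps: -53.4 kcal/mol, 39%; an uncatalysed four-centre hydrosilylation of carbon dioxide, 44 steps: -12.1 kcal/mol, 49%; a Chugaev elimination, 110 steps: +5.0 kcal/mol, 46%. In 0 of every 100 steps of this step's class the bond that stands in C3-C8's place is further along at the saddle point than the one in C9-O6's, in 83 the other way round; in 17 the two are level or no call can be made; in this step C9-O6 is the further along. Within 3 points of the median of this step's class: there lie eight of ten or more of its steps, and so much a next step of the class has to allow for.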